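`Cl[C:8]#[N+:1][O-:2].CC(=O)/[CH:9]=[CH:4]/C(F)(F)F>>CC(=O)[C@H:9]1[O:2][N:1]=[C:8](Cl)[C@@H:4]1C(F)(F)F`

`Cl[C:8]#[N+:1][O-:2].CC(=O)/[CH:9]=[CH:4]/C(C)C>>CC(=O)[C@H:9]1[O:2][N:1]=[C:8](Cl)[C@@H:4]1C(C)C`

As drawn, from left to right, either reaction is a 1,3-dipolar cycloaddition of a nitrile oxide to an alkene.

The single change between the two structures is the group on C4: a trifluoromethyl group, whose carbon carries three fluorine atoms, in the trifluoromethyl member, and an isopropyl group, whose attached carbon carries two methyl groups and a hydrogen, in the isopropyl member. C4 is itself a reacting atom, so the changed group sits directly on an atom that receives a new bond. Everything else is common to both members. One reactant is the same nitrile oxide, a chain of chlorine, C8, N1 and O2, with a triple bond between C8 and N1, a formal positive charge on N1 and a formal negative charge on O2. The other reactant is an alkene with a double bond between C4 and C9, and C9 carries an acetyl group that stays outside the bond changes. Two bonds form: C8-C4 joins the carbon of the nitrile oxide to C4, and O2-C9 joins its oxygen to C9. C4-C9 drops to a single bond, and C8-N1 drops to a double bond. Each product is a ring of five atoms, O2, N1, C8, C4 and C9, in which C8 keeps its chlorine, C4 holds the changed group and C9 holds the acetyl group.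

The numbers compared are electronic energies in the gas phase; two barriers that lie 1.0 kcal/mol or less apart count as too close to call; both members' barriers are counted from the separated molecules; each structure is the one optimised at B3LYP-D3(BJ)/def2-SVP, whatever the level of its energy. For the trifluoromethyl member the barrier at M06-2X/def2-TZVP is 8.0 kcal/mol, for the isopropyl member it is 9.1 kcal/mol; the trifluoromethyl member's is the lower by 1.1 kcal/mol. The trifluoromethyl member's barrier stands at 4.9 kcal/mol and the isopropyl member's at 6.0 kcal/mol at ωB97M-V/def2-TZVP: the trifluoromethyl member has the lower barrier, by 1.1 kcal/mol. From M06-2X/def2-TZVP to ωB97M-V/def2-TZVP the trifluoromethyl member's barrier moves by -3.1 kcal/mol and the isopropyl member's by -3.1 kcal/mol: taken as the isopropyl member's barrier less the trifluoromethyl member's, the gap is +1.1 kcal/mol before the change and after, the same to the tenth. Among 865 counted pairs that 961 reactions of the class form, 3.1 kcal/mol is the median size of a barrier's move and 0.2 kcal/mol that of a gap's; eight of ten gaps move by 0.6 kcal/mol or less; 479 of the pairs have a gap that is called at M06-2X/def2-TZVP: at ωB97M-V/def2-TZVP the order is kept in 462 of these, turned round in none and too close to call in 17; this pair is among those counted. As for a further pair of this class, take the gap at M06-2X/def2-TZVP as the estimate of the gap at ωB97M-V/def2-TZVP, usually to within 0.6 kcal/mol; a single barrier is another matter: its median move, 3.1 kcal/mol, is at least twice the gap's, 0.2 kcal/mol; these numbers are on the change of level alone, not on how true either level is. This pair's gap moves by 0.0 kcal/mol, within the allowance of 0.6 kcal/mol; the trifluoromethyl member has the lower barrier at M06-2X/def2-TZVP and at ωB97M-V/def2-TZVP alike: the order holds.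

How often such an estimate holds was counted on some computed cases of the class; for further cases it may hold less often.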